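On seeing the two structures, the forecaster thought of a hydroxyl group handed across a ring. The reactant `O1[CH-:9][NH+:5]=[N:6][C@@H:7]1[OH:8]` is a ring of five atoms as drawn. C9 bears a formal negative charge and stands between the ring oxygen and N5, which bears a formal positive charge. C7 carries the hydroxyl oxygen O8 and is bonded to N6. In the product `O1[CH:9]([OH:8])[NH:5][N:6]=[CH:7]1` the hydroxyl group stands on C9, and both formal charges are gone. C9-O8 forms and C7-O8 breaks.

What would such a step cost? The forecaster reasoned that a reactant with opposite charges on neighbouring atoms should be destabilized, and that a neutral product should lie well below it. The forecaster argued that O8 bridging C7 and C9 would be an awkward arrangement, so the barrier should not vanish. It reasoned that the driving force would nevertheless keep the cost under that of a shift in a neutral ring. From the same driving force the forecaster inferred that the transition state would come early. The breaking bond was expected to be only somewhat stretched there, and the forming bond was expected to be still long.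

What has to be known before any of this can be weighed? To begin with, where O8 stands at the saddle point, whose reacting atoms form a ring of four atoms. The breaking bond has a starting value: the optimised structure has C7-O8 measuring 1.39 Å at the reactant end of the path. At the top of the path the calculation finds C7-O8 measuring 2.08 Å at the transition state. The forecast of 1.80 Å for C7-O8 was 0.28 Å too short. How close has O8 come to its new partner by then? The same geometry shows C9-O8 measuring 2.27 Å. On this second distance, the forecast of 2.05 Å for C9-O8 was 0.22 Å too short.

Lengths alone leave open how much bonding remains. A convention is needed here: the charges are IAO charges and the bond orders are of Wiberg's kind, in the IAO basis, at B3LYP-D3(BJ)/def2-SVP. By that count the saddle point has C7-O8 with a bond order of 0.32 at the transition state and C9-O8 with a bond order of 0.25. Where does the hydroxyl oxygen keep its electrons meanwhile? The charge on it goes from -0.52 e on O8 at the reactant end of the path to -0.77 e on O8 at the transition state. How far along is each bond? C7-O8 stands at 67% of its change in bond order, and C9-O8 stands at 24% of its change in bond order. For the pair, the two forming and breaking bonds have made 46% of their change in bond order on average. That brings up the place of the saddle point on the path: the blind forecast that the transition state would be early does not hold: the transition state is central.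

The energies remain, and they need their own convention: unless something else is named, an energy here is an electronic energy at M06-2X/def2-TZVP on geometries from B3LYP-D3(BJ)/def2-SVP in the gas phase, and a barrier is counted from the minimum at the reactant end of the path. How much does the step release? Between its ends the calculation gives a reaction energy of -30.0 kcal/mol in electronic energy between the minima at the two ends of the path at M06-2X/def2-TZVP//B3LYP-D3(BJ)/def2-SVP in the gas phase. How high is the climb that precedes this? The computed path has a barrier of 42.3 kcal/mol in electronic energy above the minimum at the reactant end of the path at M06-2X/def2-TZVP//B3LYP-D3(BJ)/def2-SVP in the gas phase. The blind forecast of 18.0 kcal/mol for the barrier in electronic energy above the minimum at the reactant end of the path at M06-2X/def2-TZVP//B3LYP-D3(BJ)/def2-SVP in the gas phase was 24.3 kcal/mol too low.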